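`CC(C)(C)[C:9](/[CH:6]=[CH:2]\[CH:8]=[CH2:1])=[O:3]`

Which bonds have to be made and broken among C1, O3 and their neighbours in `CC(C)(C)[C:9](/[CH:6]=[CH:2]\[CH:8]=[CH2:1])=[O:3]>>CC(C)(C)[C:9]1=[CH:6][CH:2]=[CH:8][CH2:1][O:3]1`?

The step drawn here, read from left to right, is a 6 pi electrocyclic ring closure.

C1-O3 forms, and no link between two atoms is lost outright. What, then, is the chain that carries these two atoms?

The reactant is an open-chain ketone. Its carbonyl carbon C9 bears O3 and a tert-butyl group and is joined to C6, and the chain continues through C2 and C8 to the methylene end C1. Double bonds stand between C2 and C6 and between C8 and C1, and C8 and C9 are drawn cis on the double bond between C2 and C6.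

Which bonds change their order along this chain? C9-O3 drops to a single bond, C6-C9 rises to a double bond, C2-C6 drops to a single bond, C8-C2 rises to a double bond, and C1-C8 drops to a single bond.

What does the product carry at each atom? The product is a six-membered ring holding one oxygen atom. O3 stands between C1 and C9, C1 carries two hydrogens, C9 carries the tert-butyl group, and C6, C2 and C8 carry one hydrogen each.

No structure was relaxed in a solvent model: each such model acts on the gas-phase geometries as they are; all barriers rest on electronic energies from B3LYP-D3(BJ)/def2-SVP; barriers are heights above the reactant at its lowest located minimum. This step's barrier is 23.0 kcal/mol in a conductor-like polarizable continuum model of acetonitrile and 22.3 kcal/mol in the SMD (solvation model based on density) continuum model of acetonitrile: a change of -0.7 kcal/mol. Across the 134 steps counted in this class, the median of the shifts is -0.7 kcal/mol, and -0.9 kcal/mol to -0.5 kcal/mol is the span of eight in ten; this step, itself counted, lies within that span. When a further step of the class is taken up, the barrier in the conductor-like model of acetonitrile less 0.7 kcal/mol serves as the estimate of the one in the SMD model of acetonitrile, the margin being 0.2 kcal/mol, the span's greatest distance from the median; no error of a continuum model is in that margin, only the spread of the shift. For the step at hand, 23.0 kcal/mol less 0.7 kcal/mol gives 22.3 kcal/mol, the very value computed in the SMD model of acetonitrile, to the tenth; without the 0.7 kcal/mol of the rule the gap is 0.7 kcal/mol.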